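In `COC(=O)[C:3]1=[C:4](C2CCC2)[N:9](C)[C:2](=[O:6])[C:1]1=[O:7]`, C3 carries a methyl ester group, C4 a cyclobutyl group and N9 a methyl group, and none of these three substituents is attached to C1 or C2. The ring holds five atoms, in the sequence N9, C2, C1, C3, C4, and C4 is bonded to N9 by a single bond. C2 bears O6 as a carbonyl oxygen and is bonded to N9; C1 bears O7 as a carbonyl oxygen and is bonded to C3. The two carbonyl carbons C1 and C2 are neighbours, joined by a single bond, and the one carbon-carbon double bond of the ring is C3-C4, which carries the ester group and the cyclobutyl group at its two ends. The right-hand side of the arrow holds `COC(=O)[C:3](/[C:4](C1CCC1)=[N:9]/C)=[C:1]=[O:7]` and `[C-:2]#[O+:6]`. As drawn, from left to right, this step is a loss of carbon monoxide from a pyrrole-2,3-dione to an imidoylketene. Two bonds break, N9-C2 and C2-C1, and both of them end at C2. C2 leaves the ring with O6 attached and with no other partner, and the five-membered ring is opened. The four remaining ring atoms stay linked as a chain: N9, C4, C3, C1. Along that chain, N9-C4 rises to a double bond, C3-C4 drops to a single bond, and C1-C3 rises to a double bond. C2-O6, a double bond as drawn in the reactant, is the triple bond of carbon monoxide on the product side. New in the open chain are an imine at C4, with the methyl group on N9 and the cyclobutyl group on C4, and a ketene at C3, where C1 keeps O7 and C3 keeps the ester group. The geometries come from B3LYP-D3(BJ)/def2-SVP; the barriers, electronic energies in the gas phase, count from the reactant at its lowest located minimum. This step's barrier reads 43.0 kcal/mol at M06-2X/def2-TZVP and 43.7 kcal/mol at ωB97M-V/def2-TZVP, a move by +0.7 kcal/mol. Its class, 176 steps computed alike, has a median of +0.1 kcal/mol for that change, with eight of ten from -0.3 kcal/mol to +0.5 kcal/mol: this step lies over the upper end of that span. A small median move, +0.1 kcal/mol: what counts on a next step of this class computed alike is the allowance, 0.4 kcal/mol around the barrier at M06-2X/def2-TZVP with the median added: it held in eight of ten or more of these steps. For this step the sum did not come within the allowance: 43.1 kcal/mol, 0.6 kcal/mol from its barrier at ωB97M-V/def2-TZVP; without the median added the miss is 0.7 kcal/mol; this step is one of the 176 steps counted.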